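In `CC[C@H:4]([CH2:9]C1OCCO1)[O:7][C:6](SC)=[S:1]>>CC/[CH:4]=[CH:9]\C1OCCO1.CS[C:6](=[O:7])[SH:1]`, C4 carries an ethyl group, one hydrogen and O7, and its neighbour C9 is a methylene carbon that bears a dioxolane ring and H9. As drawn, from left to right, this step is a Chugaev elimination. The left side is one molecule, a methyl xanthate: O7 links C4 to C6, and C6 holds the thiocarbonyl sulfur S1 and a methylthio group. C4 is a stereocentre in this molecule and an alkene carbon in the product. The right side has two molecules. One is a cis alkene, with the ethyl group on C4 and the dioxolane ring on C9. The other is a dithiocarbonate monoester, with a thiol group at S1 and the carbonyl oxygen O7 on C6. H9 passes from C9 to S1: H9-C9 breaks and H9-S1 forms. C4-O7 breaks as well. C9-C4 rises to a double bond. O7-C6 rises to a double bond, and C6-S1 drops to a single bond. At the transition state the reacting atoms form a ring of six atoms. By reaction energy is meant the difference between the separate, relaxed molecules of the two sides; the comparison is of electronic energies in the gas phase; one set of geometries, optimised at B3LYP-D3(BJ)/def2-SVP, serves both levels. From B3LYP-D3(BJ)/def2-SVP to ωB97M-V/def2-TZVP this step's reaction energy goes from 21.0 kcal/mol to 17.3 kcal/mol: a shift of -3.7 kcal/mol. Among the 148 steps counted for this class, the shift has its median at -2.2 kcal/mol; -3.2 kcal/mol to -0.7 kcal/mol holds eight of ten; among those counted, this step lies under that span. For a further step of this class, take 2.2 kcal/mol off the value at B3LYP-D3(BJ)/def2-SVP, and the result estimates its reaction energy at ωB97M-V/def2-TZVP; the margin is 1.5 kcal/mol, as far as that span reaches from the median; the margin tells how well the one level can stand in for the other in this class, not how accurate either is. Applied to this step, the rule turns 21.0 kcal/mol into 18.8 kcal/mol (less 2.2 kcal/mol); the calculation at ωB97M-V/def2-TZVP has 17.3 kcal/mol, a gap of 1.5 kcal/mol, inside the margin; a step beyond the span's end nearer the median can still lie inside the margin, which is the span's longer side.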